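The groups around the reacting atoms can be read straight off the drawing: `CC(C)(CC#N)[CH:4]=[O+:8][BH3-:1]>>CC(C)(CC#N)[CH2:4][O:8][BH2:1]`. C4 is an aldehyde carbon: it carries one hydrogen, is double-bonded to O8 and stands next to a quaternary carbon. That neighbour bears two methyl groups and a methylene that carries the cyano group. O8 is drawn with a positive formal charge and is joined to B1, a boron with a negative formal charge and three hydrogens, one of them H1. The reactant is a single neutral molecule, borane held on the oxygen of this aldehyde, and its reacting atoms run in a chain from C4 through O8 and B1 to H1. In the step, H1 moves from boron to carbon within that molecule: B1-H1 breaks and H1-C4 forms, while C4-O8 drops to a single bond. In the product, C4 is a saturated carbon bearing two hydrogens, the former H1 among them, and O8 links it to a boron with two hydrogens, neither O8 nor B1 now carrying a formal charge.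

44 reactions that we have computed ourselves make up a card (a summary in numbers, counted over reactions of one class) of this reaction's class: each is, as drawn, a hydride shift from boron to carbon in the Lewis adduct of a borane and a carbonyl compound; all of them start from the adduct of formaldehyde, an aldehyde whose formyl group stands on a saturated carbon, methyl glyoxylate, or a ketone, and borane or dimethylborane, and have their barrier counted from that adduct, not from the free reactants. All energies here are electronic, at ωB97M-V/def2-TZVP//B3LYP-D3(BJ)/def2-SVP in the gas phase, and a barrier is measured from the minimum at the reactant end of the path. Half of the card's barriers lie under 13.2 kcal/mol, half over it; the middle eight tenths reach from 11.0 kcal/mol to 14.8 kcal/mol. Tried on its own members, each left out in turn, the median of the others misses the calculated barrier by 1.1 kcal/mol on the mean; 82% of these estimates lie within two kcal/mol. Made without this reaction, the estimate is 13.2 kcal/mol. 12.6 kcal/mol is the barrier from this reaction's own calculation. The range of eight in ten of the card's barriers has this one inside it. The estimate came out 0.6 kcal/mol too high, a miss smaller than the card's mean error of 1.1 kcal/mol. At the saddle point, H1-C4 measures 1.95 Å to 2.12 Å in eight of ten of the card's reactions, 2.06 Å by the card's estimate and 2.12 Å in the calculation; B1-H1 measures 1.24 Å to 1.26 Å in eight of ten of the card's reactions, 1.24 Å by the card's estimate and 1.24 Å in the calculation.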